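What is the barrier of the step below by two kinds of calculation, and what does its place among steps of the same class say for a next step? Read off the drawing `[BH3-:9][NH3+:7].C[C@H](c1cc(F)cc(F)c1)[CH:3]=[O:8]>>[BH2:9][NH2:7].C[C@H](c1cc(F)cc(F)c1)[CH2:3][OH:8]`, hydrogens sit on both boron and nitrogen of the one molecule, and a hydrogen, an oxygen and a substituted carbon sit on the carbonyl carbon of the other. The step drawn here, read from left to right, is a transfer of two hydrogens from an amine borane to a carbonyl group.

In the amine borane `[BH3-:9][NH3+:7]`, boron B9 and nitrogen N7 are joined by a single bond. B9 carries three hydrogens, H9 among them, and a formal negative charge; N7 carries three hydrogens, H7 among them, and a formal positive charge. No carbon group sits on either atom. The other molecule, `C[C@H](c1cc(F)cc(F)c1)[CH:3]=[O:8]`, is an aldehyde. Its C3 bears one hydrogen, is doubly bonded to O8, and is joined to a stereogenic carbon. That carbon carries a methyl group, a hydrogen and a phenyl ring with fluorine at both meta positions. O8 is bound to C3 alone and bears no hydrogen.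

Two bonds to hydrogen break, B9-H9 and H7-N7, and two bonds to hydrogen form, H9-C3 and H7-O8. Boron's hydrogen H9 thus ends on carbon, and nitrogen's hydrogen H7 ends on oxygen. C3-O8 drops to a single bond. B9-N7 is drawn as a single bond on both sides. New in `C[C@H](c1cc(F)cc(F)c1)[CH2:3][OH:8]` is a primary alcohol group: C3 now bears two hydrogens and O8 bears the former H7. In `[BH2:9][NH2:7]`, B9 and N7 each bear two hydrogens and no formal charge.

Electronic energies in the gas phase, barriers from the complex of the two partners; both levels on geometries from B3LYP-D3(BJ)/def2-SVP. The two molecules first bind to a complex that lies 12.4 kcal/mol below them at B3LYP-D3(BJ)/def2-SVP; the saddle point lies above that complex and 4.3 kcal/mol below the separated molecules: hence the barriers here count from the complex. Keep basis-set superposition in mind: with a double-zeta basis, partners that sit close use each other's basis functions, so the complex and the saddle point both come out a few kcal/mol too low relative to the separated molecules. This step's barrier is 8.1 kcal/mol at B3LYP-D3(BJ)/def2-SVP and 12.2 kcal/mol at ωB97M-V/def2-TZVP: it moves by +4.1 kcal/mol. Over 155 steps of the class, computed alike, that change has a median of +3.4 kcal/mol; its middle eight tenths run from +2.4 kcal/mol to +4.3 kcal/mol: this step lies inside that span. In eight of ten or more of these steps the class's median, added to the barrier at B3LYP-D3(BJ)/def2-SVP, gave the barrier at ωB97M-V/def2-TZVP to within 1.0 kcal/mol: on a next step of the class computed alike allow for that much. For this step too the sum came within the allowance: 11.5 kcal/mol, 0.7 kcal/mol from its barrier at ωB97M-V/def2-TZVP; without the median added the miss is 4.1 kcal/mol; this step is one of the 155 steps counted.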